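We begin at the reactant end of the path, and all you need for now is the drawing: `[BH3-:3][NH3+:6].c1cc([N:4]=[CH2:9])co1>>[BH2:3][NH2:6].c1cc([NH:4][CH3:9])co1`. The step drawn here, read from left to right, is a transfer of two hydrogens from an amine borane to an imine.

Take the partner on the left, `[BH3-:3][NH3+:6]`. What do you see there? One boron, B3, joined to one nitrogen, N6, with a formal negative charge on boron and a formal positive charge on nitrogen. Boron carries three hydrogens and nitrogen carries three, and we name one of each after the atom it starts on: H3 on B3 and H6 on N6. Now the partner on the right, `[CH2:9]=[N:4]c1ccoc1`. What is in it? A five-membered ring with one oxygen in it, and on one ring carbon sits N4, joined by a double bond to the methylene end, C9.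

Now compare the two sides of the arrow. Where do the named hydrogens go? H3 moves from B3 to C9, and H6 moves from N6 to N4. That gives you the list of changes you must follow: two bonds form, H6-N4 and H3-C9, and two break, H6-N6 and B3-H3. On the right of the arrow, C9-N4 drops to a single bond. You can read the two products there as well: `[BH2:3][NH2:6]`, with B3 and N6 still joined and both formal charges gone, and `[CH3:9][NH:4]c1ccoc1`, in which N4 holds the former H6 and C9 holds the former H3.

Two conventions come in here. The level is B3LYP-D3(BJ)/def2-SVP in the gas phase and the energies are given in electronic energy, unless something else is named; a barrier is counted from the complex of the two partners. By bond order is meant the Wiberg bond order in the IAO basis, by charge the IAO charge.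

Keep your eye on the four bonds to H6 and H3. 3% into the stretch of the path in which the bonds change, the electronic energy at B3LYP-D3(BJ)/def2-SVP in the gas phase stands at 6.8 kcal/mol above the complex of the two partners; H6-N4 is 1.74 Å long (bond order 0.12), H3-C9 is 1.99 Å long (0.08), H6-N6 is 1.05 Å long (0.78), B3-H3 is 1.23 Å long (0.89).

Where does the transition state lie? The transition state lies at 43% of the stretch of the path in which the bonds change. How high is it? The climb comes out as a barrier in electronic energy above the complex of the two partners at B3LYP-D3(BJ)/def2-SVP in the gas phase that comes to 13.6 kcal/mol. Right beside it stands a barrier in electronic energy above the complex of the two partners at ωB97M-V/def2-TZVP//B3LYP-D3(BJ)/def2-SVP in the gas phase that comes to 17.9 kcal/mol. And how far have the bonds come at that point? Judged by how far the bond changes have come at the transition state, 37% on average (under 40% early, over 60% late), the transition state is early; the per cent of the stretch says where it lies on the way, which is another measure. Along the path the bonds change in one stage.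

Now turn to H3-C9 and H6-N4 once more, and read them next to H6-N6 and B3-H3. 96% into the stretch of the path in which the bonds change, the electronic energy at B3LYP-D3(BJ)/def2-SVP in the gas phase stands at 16.6 kcal/mol below the complex of the two partners; H6-N4 is 1.02 Å long (bond order 0.87), H3-C9 is 1.11 Å long (0.87), H6-N6 is 2.07 Å long (0.03), B3-H3 is 1.88 Å long (0.07).

Note that at 96% of that stretch the path is not yet at its end: the energy there lies 10.2 kcal/mol above the minimum at the product end of the path. The calculation finds a reaction energy in electronic energy between the minima at the two ends of the path at B3LYP-D3(BJ)/def2-SVP in the gas phase that comes to -26.8 kcal/mol.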